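A: Look at the groups around the reacting atoms in `CO[C:6](=[O:5])[N-:4][N+:8]#[C:7]c1cccnc1>>CO[c:6]1[o:5][c:7](-c2cccnc2)[n:8][n:4]1`. C6 carries a methoxy group, a double bond to O5 and a single bond to N4. N4 has a formal negative charge, and its neighbour N8 has a formal positive charge. N8 is triple-bonded to C7, and C7 carries the pyridine ring.

B: So the left side is an open chain of five atoms, O5, C6, N4, N8 and C7, with O5 and C7 at its two ends. The molecule on the right holds a five-membered ring. That ring contains those same atoms, the methoxy group still sits on C6, and the pyridine ring still sits on C7. The right side carries no formal charges.

A: As drawn, from left to right, this step is a ring closure of an N-acyl nitrile imine to a 1,3,4-oxadiazole. The ring closes through the carbonyl oxygen of the alkoxycarbonyl group on nitrogen, not through that group's alkoxy oxygen.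

B: The drawing names C7-O5 as the new bond. N4 and N8 stay joined, and C6 stays joined to both N4 and O5. C7-N8 is drawn triple on the left and as a ring bond on the right.

A: The calculation comes next. Unless something else is named, an energy here is an electronic energy at B3LYP-D3(BJ)/def2-SVP in the gas phase and a barrier is counted from the minimum at the reactant end of the path. The bond orders are of Wiberg's kind, in the IAO basis. Along the path the bonds change in one stage.

B: Where does the transition state lie?

A: The transition state comes at 32% of the stretch of the path in which the bonds change. The bond to watch at that point is C7-O5: 32% of the way along the stretch of the path in which the bonds change, the electronic energy at B3LYP-D3(BJ)/def2-SVP in the gas phase lies 8.7 kcal/mol above the minimum at the reactant end of the path; C7-O5 measures 2.24 Å (bond order 0.23).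

B: How high is the barrier on this path?

A: The calculation finds an 8.7 kcal/mol barrier at B3LYP-D3(BJ)/def2-SVP in the gas phase, in electronic energy, above the minimum at the reactant end of the path. Beside it stands a 6.9 kcal/mol barrier at ωB97M-V/def2-TZVP//B3LYP-D3(BJ)/def2-SVP in the gas phase, in electronic energy, above the minimum at the reactant end of the path.

B: How far has the forming bond come at the transition state, and does that make it early or late?

A: Early or late is judged here by the bond order: the forming bond has come 19% of its way at the transition state (early under 40%, late over 60%), which makes it early; the place on the way, in per cent of the stretch, is a second measure.

B: At what point of the stretch does C7-O5 reach half of its change?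

A: C7-O5 reaches half of its change at 61% of the stretch of the path in which the bonds change.

B: What does C7-O5 look like at a point past that one?

A: 74% of the way along the stretch of the path in which the bonds change, the electronic energy at B3LYP-D3(BJ)/def2-SVP in the gas phase lies 1.8 kcal/mol below the minimum at the reactant end of the path; C7-O5 measures 1.75 Å (bond order 0.70). At 74% of that stretch the path is not yet at its end: the energy there lies 22.6 kcal/mol above the minimum at the product end of the path. Over the step as drawn, the calculation gives a -24.4 kcal/mol reaction energy at B3LYP-D3(BJ)/def2-SVP in the gas phase, in electronic energy, between the minima at the two ends of the path. On the same geometries the more reliable ωB97M-V/def2-TZVP gives this step a reaction energy of -33.6 kcal/mol.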